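`C/[N:1]=[CH:5]/[C:4](CC#N)=[CH:9]\[O:3][SiH:2](C)C`

On the left of this drawing a dimethylsilyl group sits on oxygen O3 and a methyl group sits on nitrogen N1: `C/[N:1]=[CH:5]/[C:4](CC#N)=[CH:9]\[O:3][SiH:2](C)C>>C[N:1](/[CH:5]=[C:4](/CC#N)[CH:9]=[O:3])[SiH:2](C)C`. The step drawn here, read from left to right, is a 1,5-shift of a silyl group from oxygen to nitrogen. The starting molecule is a silyl enol ether and an imine joined in one open chain. Walk along it from the nitrogen end. N1 carries its methyl group and is double-bonded to C5, and C5 bears one hydrogen. A single bond joins C5 to C4. C4 carries the side arm, a methylene with a cyano group on it, and is double-bonded to C9. C9 bears one hydrogen and a single bond to O3, and O3 is bonded to Si2. Si2 holds one hydrogen and two methyl groups. The five atoms N1, C5, C4, C9 and O3 thus make a chain with silicon on its oxygen end.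

The changes can be read straight off the two structures. N1-Si2 forms and O3-Si2 breaks, so the silicon group changes partner from oxygen to nitrogen. Along the chain, double and single bonds trade places: C5-C4 rises to a double bond, C9-O3 rises to a double bond, N1-C5 drops to a single bond, and C4-C9 drops to a single bond. The product, `C[N:1](/[CH:5]=[C:4](\[CH:9]=[O:3])CC#N)[SiH:2](C)C`, is new in two ways: C9 is now an aldehyde carbon, and N1 now bears Si2 as an enamine nitrogen. The side arm on C4, the methyl group on N1, and the hydrogen and two methyl groups on Si2 stay as drawn. Both structures are neutral open chains of the same formula.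

B3LYP-D3(BJ)/def2-SVP, gas phase, for energies, geometries and harmonic frequencies alike; in this class one molecule passes through the saddle point, and both barriers count from the reactant at its lowest located minimum. Zero-point energy is what a molecule's vibrations keep at absolute zero; a barrier takes in its change from starting point to saddle point. The barrier goes from 7.2 kcal/mol in electronic energy to 7.9 kcal/mol with zero-point energy: by +0.7 kcal/mol. Over 46 counted reactions of the class: a median of +0.5 kcal/mol, +0.3 kcal/mol to +0.9 kcal/mol for four in five. For a further reaction of the class: its electronic barrier plus 0.5 kcal/mol, margin 0.4 kcal/mol: enough in at least four of five counted reactions. 7.2 kcal/mol plus 0.5 kcal/mol makes 7.7 kcal/mol; computed: 7.9 kcal/mol; the gap, 0.2 kcal/mol, lies inside the margin.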